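Start and end are drawn alike here. Every bond stays in place through each step, and every atom keeps its partners. Each shows the passage of two linked aromatic rings through one plane. I have three cases to read, and I want the axis of each before anything else. Behind both geometries and energies stands the neural network potential OrbMol v2.

I begin with molecule A, `c12c(c(n(CC)nc1COC)=O)[n:4][n:6]([c:8]2[CH3:7])-[c:5]1[cH:1]ccc[c:2]1Cl`. Its axis, N6-C5, joins a benzene ring to a five-membered ring with two nitrogens. That ring is fused to a six-membered ring holding a lactam carbonyl, an ethyl group on nitrogen and a methoxymethyl group on carbon. Of the four atoms beside the axis of molecule A, C8 bears a methyl group, N4 is bare, C2 bears a chlorine and C1 bears a hydrogen.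

Next comes molecule B, `c1(C)ccc(cc1)C(n1c[c:11]([n:12]([c:16]1=S)-[c:15]1[cH:9]ccc[c:14]1Cl)[CH3:10])=O`. Here N12-C15 joins a benzene ring to another five-membered ring with two nitrogens. The other nitrogen of that ring carries a benzoyl group, and the benzoyl group has a methyl group opposite its carbonyl. Of the four atoms beside the axis of molecule B, C14 bears a chlorine, C9 bears a hydrogen, C11 bears a methyl group and C16 bears a sulfur substituent.

Last I take molecule C, `C(CC)N(c1[n:21][c:23]([n:19](n1)C)-[c:20]1[c:18]([Cl:17])cc(c(F)[cH:22]1)Cl)C(C1CC1)C1CC1`. Its axis, C20-C23, is a carbon-carbon bond between a benzene ring and a five-membered ring with three nitrogens. The benzene ring holds a further chlorine and a fluorine away from the axis. The five-membered ring holds, on its far carbon, an amino nitrogen with a propyl group and a dicyclopropylmethyl group. Of the four atoms beside the axis of molecule C, C18 bears a chlorine, C22 bears a hydrogen, N19 bears a methyl group and N21 is bare.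

How do the barriers rank? I follow each ring through the turn and note which atoms meet. Going through the plane brings C8 of molecule A past C1 and N4 past C2. Before the turn the twist about N6-C5 of molecule A is about 70°, at the saddle point 0°, after the turn about 75°. At the saddle point, where C8 of molecule A meets C1, H7···H1 is down to 1.97 Å.

I go on to the second case. Going through the plane brings C11 of molecule B past C9 and C16 past C14. The twist about N12-C15 of molecule B goes from about 90° before the turn to 13° at the transition state and to about 80° after the turn. At the saddle point, where C11 of molecule B meets C9, H10···H9 is down to 1.91 Å.

The third case follows. In the flat form of molecule C C18 lines up with N21, and C22 with N19. The twist of one ring against the other of molecule C moves from about 60° through 0° at the saddle point to about 70°. Where C18 of molecule C passes N21, Cl17···N21 closes to 2.88 Å at the saddle.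

Now I read the energies. Barriers count from the starting form, as gas-phase electronic energy. I find a saddle point 7.7 kcal/mol above the start for molecule C, and then a climb of 14.3 kcal/mol to the saddle point for molecule A. The last case gives a climb of 36.9 kcal/mol to the saddle point for molecule B. One starting conformer of each molecule was followed.

Then I check where each step ends. The end minus the start of molecule A comes to 0.2 kcal/mol, and the two count as level. The potential imitates ωB97M-V with def2-TZVPD. End minus start of molecule B comes to 0.3 kcal/mol, and the two count as level. Each molecule has a single computed saddle point here, and more may exist. The step of molecule C ends 1.4 kcal/mol above its start. The barriers rise in the order molecule C, molecule A, molecule B. I hold that order beside the four neighbours I listed for each axis. The molecules differ in more than the groups beside the axis.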